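In `C[C:4](=[O:8])[N:6](c1ccoc1)[Si:3](C)(C)C>>C/[C:4]([O:8][Si:3](C)(C)C)=[N:6]\c1ccoc1`, Si3-O8 forms and Si3-N6 breaks. The step drawn here, read from left to right, is a 1,3-shift of a silyl group from nitrogen to oxygen.

The reactant is a tertiary amide. C4 is its carbonyl carbon: it carries a methyl group, a double bond to O8 and a single bond to N6. N6 has three single bonds, one to C4, one to Si3 and one to a carbon of a furan ring. That ring is five-membered with one oxygen in it, and N6 is attached at a ring carbon that has no bond to the ring oxygen. Si3 carries three methyl groups, and its fourth bond is the one to N6. O8 is bonded to C4 alone.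

Four bonds change in this step. Beside those two, the changes lie within the amide group: N6-C4 rises to a double bond and C4-O8 drops to a single bond. The furan ring, the methyl group on C4 and the three methyl groups on Si3 take no part in these changes as drawn.

The product, `C/[C:4](=[N:6]\c1ccoc1)[O:8][Si:3](C)(C)C`, is a silyl imidate. What is new in it is the silicon on O8 and the double bond between C4 and N6, so that O8 now bears C4 and Si3 by single bonds and N6 bears the furan ring and C4. Reactant and product are isomers, and each is neutral.

On geometries from B3LYP-D3(BJ)/def2-SVP throughout: electronic energies in the gas phase, with barriers from the reactant at its lowest located minimum. This step's barrier is 16.5 kcal/mol at B3LYP/def2-SVP and 17.8 kcal/mol at B3LYP-D3(BJ)/def2-SVP: it moves by +1.3 kcal/mol. Eight of ten of the 92 steps of its class computed alike show a move between +0.5 kcal/mol and +1.4 kcal/mol, with a median of +1.0 kcal/mol: this step lies inside that span. Add the class's median to a barrier at B3LYP/def2-SVP: in eight of ten or more of these steps the sum lay within 0.5 kcal/mol of the barrier at B3LYP-D3(BJ)/def2-SVP; on a next step of the class allow for as much. This step's own sum, 17.5 kcal/mol, misses its barrier at B3LYP-D3(BJ)/def2-SVP by 0.3 kcal/mol: within the allowance; taken as it is, the barrier at B3LYP/def2-SVP misses that at B3LYP-D3(BJ)/def2-SVP by 1.3 kcal/mol; this step is itself among the 92 steps counted.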